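`CC[C:9](=[C:7]=[O:10])[C:5](C)=[O:4].[CH:1]#[CH:2]`

Two bonds have to be made, O4-C1 and C7-C2, in the step drawn as `CC[C:9](=[C:7]=[O:10])[C:5](C)=[O:4].[CH:1]#[CH:2]>>CC[c:9]1[c:7](=[O:10])[cH:2][cH:1][o:4][c:5]1C`.

The step drawn here, read from left to right, is a [4+2] cycloaddition of an alpha-oxoketene with an alkyne to a 4H-pyran-4-one.

On the left stand two molecules. The oxoketene `CC[C:9](=[C:7]=[O:10])[C:5](C)=[O:4]` has a carbon C7 that is doubly bonded to the oxygen O10 and also doubly bonded to C9. C9 bears an ethyl group and the acetyl carbon C5, and C5 carries a methyl group and the carbonyl oxygen O4. The alkyne `[CH:1]#[CH:2]` is acetylene, in which C1 and C2 are joined by a triple bond and each carries one hydrogen. On the right stands one molecule, `CC[c:9]1[c:5](C)[o:4][cH:1][cH:2][c:7]1=[O:10]`, with a six-membered ring of five carbons and one oxygen. O4 is the ring oxygen in this product, bonded to C5 and to C1. C7 is the ring carbonyl carbon, bonded to C2 and to C9, with O10 outside the ring. No bond has to be broken outright. O4-C5 drops to a single bond, C9-C7 drops to a single bond, and C1-C2 drops to a double bond. C5-C9 rises to a double bond.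

All energies are electronic energies in the gas phase; by reaction energy is meant the difference between the separate, relaxed molecules of the two sides; one set of geometries, optimised at B3LYP-D3(BJ)/def2-SVP, serves both levels. From B3LYP-D3(BJ)/def2-SVP to B3LYP-D3(BJ)/def2-TZVP this step's reaction energy goes from -65.9 kcal/mol to -57.6 kcal/mol, a shift of +8.3 kcal/mol. In this class, with 277 steps counted, the median shift is +7.7 kcal/mol, with eight of ten between +7.0 kcal/mol and +8.8 kcal/mol; this step, one of those counted, lies inside that span. For a further step in this class, add 7.7 kcal/mol to its reaction energy at B3LYP-D3(BJ)/def2-SVP to estimate the one at B3LYP-D3(BJ)/def2-TZVP, allowing 1.1 kcal/mol, as far as that span reaches from the median; the margin tells how well the one level can stand in for the other in this class, not how accurate either is. This step by the rule: -65.9 kcal/mol plus 7.7 kcal/mol comes to -58.2 kcal/mol; at B3LYP-D3(BJ)/def2-TZVP the calculation gives -57.6 kcal/mol; 0.6 kcal/mol apart, inside the margin.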